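`N#CC[CH:6]=[CH2:8].O=[N+]([O-])c1cccc([C:3](=[O:7])[O:9][OH:2])c1`

Three bonds have to be made, C8-O2, C6-O2 and H2-O7, and two have to be broken, O2-O9 and O2-H2. The reaction as drawn is `N#CC[CH:6]=[CH2:8].O=[N+]([O-])c1cccc([C:3](=[O:7])[O:9][OH:2])c1>>N#CC[C@H:6]1[CH2:8][O:2]1.O=[N+]([O-])c1cccc([C:3]([OH:7])=[O:9])c1`. As drawn, from left to right, this step is an epoxidation of an alkene by a peracid (the Prilezhaev reaction). The alkene `[CH2:8]=[CH:6]CC#N` carries its double bond between C6 and C8, with C8 as the methylene end and C6 bonded to a methylene that bears the cyano group. In the peracid `[O:7]=[C:3]([O:9][OH:2])c1cccc([N+](=O)[O-])c1`, C3 stands on a benzene ring that also bears a nitro group; C3 is doubly bonded to O7 and singly bonded to O9, O9 is bonded to O2, and O2 carries H2. O2 is the atom that passes from the peracid to the alkene. O2 ends up bonded to both C6 and C8 in `N#CC[C@H:6]1[CH2:8][O:2]1`, and H2 ends up on O7 in the acid `[O:9]=[C:3]([OH:7])c1cccc([N+](=O)[O-])c1`. C8-C6 drops to a single bond. C3-O7 drops to a single bond as well, and O9-C3 rises to a double bond.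

For what follows, the level is B3LYP-D3(BJ)/def2-SVP in the gas phase and the energies are given in electronic energy, unless something else is named; a barrier is counted from the complex of the two partners. The bond orders are of Wiberg's kind, in the IAO basis and the charges are IAO charges. The atoms to watch along the path are O2 with the two alkene carbons C6 and C8, and then H2 with O7. 5% into the stretch of the path in which the bonds change, the electronic energy at B3LYP-D3(BJ)/def2-SVP in the gas phase stands at 9.3 kcal/mol above the complex of the two partners; C8-O2 is 2.44 Å long (bond order 0.06), C6-O2 is 2.38 Å long (0.06), H2-O7 is 1.71 Å long (0.11), O2-H2 is 0.99 Å long (0.74), O2-O9 is 1.48 Å long (0.91).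

Where does the transition state lie? The transition state lies at 44% of the stretch of the path in which the bonds change. How high is the climb to it? The calculation gives a 19.1 kcal/mol barrier in electronic energy above the complex of the two partners at B3LYP-D3(BJ)/def2-SVP in the gas phase. Beside it stands a 27.6 kcal/mol barrier in electronic energy above the complex of the two partners at ωB97M-V/def2-TZVP//B3LYP-D3(BJ)/def2-SVP in the gas phase. How far have the bonds come there? Judged by how far the bond changes have come at the transition state, 29% on average (under 40% early, over 60% late), the transition state is early; the per cent of the stretch says where it lies on the way, which is another measure. How do O2-O9 and O2-H2 compare at the transition state? At the transition state, O2-H2 is less advanced than O2-O9. And C6-O2 beside O2-H2? At the transition state, C6-O2 is further along than O2-H2. And the new bond H2-O7, beside C8-O2 and C6-O2? At the transition state, C8-O2 is further along than H2-O7, and at the transition state, C6-O2 is further along than H2-O7.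

Do the bonds change together or one after the other? Along the path O2-H2 lags behind O2-O9, and along the path H2-O7 lags behind O2-O9. Along the path H2-O7 and O2-H2 change together. Along the path the bonds change in one stage. How far along the stretch does each bond reach its midpoint? O2-O9 is half changed at 46% of the stretch of the path in which the bonds change; C6-O2 is half changed at 56% of that stretch; C8-O2 is half changed at 57% of that stretch. On the side of H2, H2-O7 is half changed at 80% of that stretch and O2-H2 is half changed at 81% of that stretch.

Next, the atoms to look at are H2 and O7. 97% into the stretch of the path in which the bonds change, the electronic energy at B3LYP-D3(BJ)/def2-SVP in the gas phase stands at 25.6 kcal/mol below the complex of the two partners; C8-O2 is 1.63 Å long (bond order 0.86), C6-O2 is 1.58 Å long (0.86), H2-O7 is 1.01 Å long (0.68), O2-H2 is 1.57 Å long (0.17), O2-O9 is 2.25 Å long (0.03). The point at 97% of that stretch is not the path's end: its energy stands 31.8 kcal/mol above the minimum at the product end of the path. The step comes out with a reaction energy of -57.4 kcal/mol in electronic energy between the minima at the two ends of the path at B3LYP-D3(BJ)/def2-SVP in the gas phase.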